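Two bonds have to be made in `Cl[C:3]#[N+:1][O-:9].C[C@H](Br)[CH:8]=[O:2]>>C[C@H](Br)[C@H:8]1[O:9][N:1]=[C:3](Cl)[O:2]1`: C3-O2 and O9-C8. Of the bonds drawn in the reactants, none has to be broken outright.

As drawn, from left to right, this step is a 1,3-dipolar cycloaddition of a nitrile oxide to a carbonyl group.

What does the first molecule bring? It is `Cl[C:3]#[N+:1][O-:9]`, a chain of three atoms. C3 carries a chlorine atom and is joined by a triple bond to N1. N1 carries a formal positive charge and is joined by a single bond to O9, which carries a formal negative charge. The chlorine is the one substituent of this molecule, and it sits directly on a reacting atom.

What does the second molecule bring? It is the aldehyde `C[C@H](Br)[CH:8]=[O:2]`. Its carbonyl group is the double bond between C8 and O2. C8 carries one hydrogen and one carbon substituent. That neighbouring carbon is a stereocentre, and it bears a bromine atom, a methyl group and a hydrogen. The bromine therefore stands one atom away from the reacting carbon C8, and it is not on a reacting atom itself.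

Which atoms meet? The two ends of the chain, C3 and O9, attach to the two atoms of the carbonyl group. C3 takes O2, and O9 takes C8. At the saddle point the reacting atoms form a ring of five atoms.

What becomes of the multiple bonds? C3-N1 drops to a double bond. O2-C8 drops to a single bond. O9-N1 is drawn as a single bond on both sides of the arrow, and the formal charges on N1 and O9 are gone from the drawn product.

What stands at the end? The product is `C[C@H](Br)[C@H:8]1[O:9][N:1]=[C:3](Cl)[O:2]1`. Its five-membered ring runs C8, O9, N1, C3, O2 and back to C8, so it holds two oxygen atoms, one nitrogen and two carbons. C3 keeps its chlorine and now has N1 and O2 as its ring neighbours. C8 has O9 and O2 as its ring neighbours and keeps its hydrogen and the bromine-bearing side chain. C8 is drawn as a new stereocentre, and the carbon beside it remains one.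

At B3LYP-D3(BJ)/def2-SVP in the gas phase: electronic energies, counted from the complex of the two partners; a bond's progress is the share made of its change in Wiberg bond order between the path's two ends.

12.9 kcal/mol up to the saddle point, -32.9 kcal/mol from end to end of the path.

The saddle point has C3-O2 at 1.98 Å (bond order 0.28) and O9-C8 at 2.16 Å (bond order 0.27).

At the saddle point the two forming bonds have come 27% of their way on the mean; its class, 50 steps computed alike, has a median of 30%, with eight of ten from 27% to 31%: this step lies at the lower edge of that span, within a point of its end.

Up to a reaction energy of -28.4 kcal/mol, their median, these steps make up the more downhill half, with saddle points at a median of 29%; the other half at 31%: in this class the bonds have come less far at the saddle points of the more downhill steps; this step is of the more downhill half.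

Beside two other classes computed alike, from the most downhill on, each with its median reaction energy and the median of how far the bonds have come at its saddle points: a Diels-Alder reaction, 3,898 steps: -35.0 kcal/mol, 35%; this step's class, 50 steps: -28.4 kcal/mol, 30%; a loss of carbon monoxide from a furan-2,3-dione to an alpha-oxoketene, 307 steps: +19.0 kcal/mol, 68%.

Within 3 points of the median of this step's class: there lie eight of ten or more of its steps, and so much a next step of the class has to allow for; less far the more downhill that next step is. With the geometries unchanged, a better level, ωB97M-V/def2-TZVP, gives this step a reaction energy of -42.9 kcal/mol. At ωB97M-V/def2-TZVP the median reaction energy for this step's class would be about -38 kcal/mol in place of -28.4 kcal/mol.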